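When you say "the barrier" of this step, which of the several possible numbers do you mean?

Let us look at the drawing before we touch any energy: `c1cc(cc(c1)Br)C(=O)N1C[C@H]2[C@@H](C1)CCC[N:5]2C.C([CH2:3][Br:4])=C>>C=C[CH2:3][N@+:5]1(C)CCC[C@@H]2CN(C(=O)c3cccc(Br)c3)C[C@@H]21.[Br-:4]`. N5 carries a methyl group and two ring carbons, and one of those ring carbons is a fusion atom shared by the two rings. C3 carries two hydrogens, Br4 and a vinyl group. Further out in the substrate, the other ring nitrogen bears a carbonyl group joined to a bromine-substituted benzene ring, and that aromatic bromine is untouched in the product. Two bonds change: N5-C3 forms and C3-Br4 breaks. On the product side N5 bears four carbons and a positive formal charge, and Br4 stands alone as bromide. The drawing shows a displacement of halide from an alkyl halide by a tertiary amine.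

So two questions are open. How high is the saddle point between these two sides? And how does the number change with the kind of energy and with the zero of the count?

Take one convention to begin with: the zero is the separated molecules, with gas-phase electronic energy, unless said otherwise. A neural network potential named OrbMol v2 produced both geometries and energies. For this step the calculation shows a barrier of 23.1 kcal/mol in electronic energy above the isolated molecules. The path began from a single starting conformer.

Next comes the kind of energy, and here we go directly to free energy. The treatment of low modes after Grimme places each vibration's entropy between that of a harmonic oscillator and that of a free rotor, closer to the rotor the softer the vibration, while zero-point energy and enthalpy stay harmonic. Free energy (low modes after Grimme, 1 atm and 298 K) in place of electronic energy lifts the barrier measured from the separate molecules by 15.1 kcal/mol. The step then has a barrier of 38.2 kcal/mol in free energy above the separate molecules.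

Now the zero of the count. The substrate and the allyl bromide can be counted apart from each other or as the pair that they form. The electronic barrier is 4.5 kcal/mol higher from the two partners' complex than from the isolated molecules. The same saddle point carries a barrier of 27.6 kcal/mol in electronic energy above the complex of the two partners. Beside it stands a barrier of 30.6 kcal/mol in free energy above the partners' complex. The potential aims to copy ωB97M-V with def2-TZVPD.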